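`O=[C:2]1[CH:4]=[CH:5][C@@:3]1(F)c1ccco1`

Notes for later, this one ring opening. C2-C3 breaks and the ring opens there; C2-C4 rises to a double bond, C5-C3 rises to a double bond, and C4-C5 drops to a single bond. All of this belongs to one step: `O=[C:2]1[CH:4]=[CH:5][C@@:3]1(F)c1ccco1>>O=[C:2]=[CH:4]/[CH:5]=[C:3](\F)c1ccco1`.

The reactant, `O=[C:2]1[CH:4]=[CH:5][C@@:3]1(F)c1ccco1`, is a four-membered carbon ring holding a ketone and one ring double bond. Going round it by label: C2 is the carbonyl carbon, C4 and C5 are the two alkene carbons of the ring, each with one hydrogen, and C3 is the saturated ring carbon that closes the ring back to C2. So C3 stands directly beside the carbonyl carbon on one side and beside C5 on the other. C3 carries two groups: a fluorine atom and a furan ring, attached through the furan carbon next to the furan oxygen. The drawing gives C3 one defined configuration.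

The product, `O=[C:2]=[CH:4]/[CH:5]=[C:3](\F)c1ccco1`, is an open chain whose carbons run C2, C4, C5, C3. At one end, C2 still holds the oxygen and is now the central carbon of a ketene unit, with C4 as the ketene's other carbon. At the opposite end, C3 keeps both of its groups, the fluorine atom and the furan ring, and is now an alkene carbon. C4 and C5 keep their hydrogens and link the ketene unit to the alkene unit. The furan ring is drawn the same on both sides of the arrow. The stereocentre at C3 is gone, and the alkene unit has a defined geometry as drawn: the fluorine atom is on the same side as C4, and the furan ring is on the side of the hydrogen on C5.

A card of this reaction's class is counted over 45 reactions that we have computed ourselves, each with a path that joins its two ends; each is, as drawn, an electrocyclic ring opening of a cyclobutenone to a vinylketene; all of them are computed here along the path that forms the new stereogenic double bond in the (Z) form, start from a cyclobutenone with a group at position 4, and have an aryl or hetaryl group as their varied group. At ωB97M-V/def2-TZVP//B3LYP-D3(BJ)/def2-SVP in the gas phase, all energies are electronic; a barrier counts from the minimum at the reactant end of the path. From 21.7 kcal/mol to 32.7 kcal/mol run the middle eight tenths of the card's barriers; the median of all is 26.0 kcal/mol. With each member left out in turn, the median of the others misses its barrier by 3.2 kcal/mol on the mean and comes within two kcal/mol for 42% of them. Made without this reaction, the estimate is 25.9 kcal/mol. Computed for this reaction itself, the barrier is 32.5 kcal/mol. This barrier lies inside the span in which eight of ten of the card's barriers lie. The estimate came out 6.6 kcal/mol too low, a miss larger than the card's mean error of 3.2 kcal/mol. At the saddle point, C2-C3: between 2.09 Å and 2.17 Å in eight of ten of the card's reactions, 2.13 Å by the card's estimate, 2.13 Å in the calculation. Judged by how far the bond changes have come, the transition state is late.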